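Where between the reactants and the ring product does the transition state of this step lie?

The step as drawn is `C=C/[CH:1]=[N+:4](/C)[CH2-:7].Cl[C:3]#[CH:8]>>C=C[C@H:1]1[N:4](C)[CH2:7][C:3](Cl)=[CH:8]1`. As drawn, from left to right, this step is a 1,3-dipolar cycloaddition of an azomethine ylide to an alkyne. Partner A is `C=C/[CH:1]=[N+:4](\[CH2-:7])C`, which bears C1, N4 and C7, and partner B is `[CH:8]#[C:3]Cl`, which bears C3 and C8.

In partner A, N4 carries a methyl group and the positive formal charge, and C7 is a methylene end with the negative formal charge. C1 bears a hydrogen and a vinyl group. In partner B, C3 bears the chlorine and C8 a hydrogen, and the two carbons are joined by a triple bond.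

Which bonds have to change? Two bonds form, C1-C8 and C7-C3. C1-N4 drops to a single bond, and C8-C3 drops to a double bond. The product ring holds five atoms: C1, N4, C7, C3 and C8. The chlorine-bearing C3 pairs with the methylene end C7, and the vinyl-bearing C1 pairs with C8.

Are the two contacts of equal length at the transition state? C7-C3 at the transition state, 2.40 Å, is shorter than C1-C8, 2.70 Å. The finished ring has C1-C8 measuring 1.51 Å at the product end of the path and C7-C3 measuring 1.50 Å.

For a second measure of the same contacts, by bond order is meant the Wiberg bond order in the IAO basis, by charge the IAO charge, at B3LYP-D3(BJ)/def2-SVP. How far has each new bond come? The bond order of C7-C3 at the transition state, 0.21, is larger than that of C1-C8, 0.14. In terms of progress, C1-C8 has made 13% of its change in bond order at the transition state, and C7-C3 has made 20% of its change in bond order. On average the two forming bonds stand at 17% of their change in bond order, with a synchronicity of 0.79 at the transition state. Among the bonds that the partners bring along, the calculation finds C1-N4 with a bond order of 1.30 at the transition state, C8-C3 with a bond order of 2.62 and N4-C7 with a bond order of 1.35.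

Where, then, does that place the saddle point? The transition state is early, and the path runs in one stage.

Which partner gives electrons to the other? Partner A has given up 0.16 e of charge at the transition state, and partner B has taken up 0.16 e of charge at the transition state. For the carbon of partner B that meets C1, the calculation has -0.22 e on C8 at the reactant end of the path and -0.27 e on C8 at the transition state. The frontier orbitals are the next thing to look at: the gap from the HOMO of partner B to the LUMO of partner A at B3LYP-D3(BJ)/def2-SVP, 6.6 eV, is larger than the gap from the HOMO of partner A to the LUMO of partner B at B3LYP-D3(BJ)/def2-SVP, 5.2 eV.

What does it cost to bend each partner into shape, and how strongly do the two then interact? Energies enter here: unless something else is named, an energy here is an electronic energy at PBE0-D3(BJ)/def2-SVP on geometries from B3LYP-D3(BJ)/def2-SVP in the gas phase and a barrier is counted from the separated molecules. The electronic distortion energy of partner B at B3LYP-D3(BJ)/def2-SVP in the gas phase, 7.3 kcal/mol, is larger than that of partner A, 3.7 kcal/mol. Between the two bent partners the calculation finds an electronic interaction energy of -12.4 kcal/mol between the two distorted partners at the transition state at B3LYP-D3(BJ)/def2-SVP in the gas phase.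

How high is the barrier? The calculation gives a barrier of -2.1 kcal/mol above the separated molecules, in electronic energy at PBE0-D3(BJ)/def2-SVP//B3LYP-D3(BJ)/def2-SVP in the gas phase. Beside it stands a barrier of 3.0 kcal/mol above the complex of the two partners, in electronic energy at PBE0-D3(BJ)/def2-SVP//B3LYP-D3(BJ)/def2-SVP in the gas phase. One caution: in a basis of this size each partner borrows the other's basis functions once the two are close, which lowers the complex and the transition state by a few kcal/mol against the separated molecules (basis-set superposition). The separated molecules first bind to a complex that lies 5.1 kcal/mol below them; the saddle point lies above that complex and below the separated molecules: hence the minus sign.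

Where does the step end? The step closes with a reaction energy that comes to -94.5 kcal/mol between the separate, relaxed molecules of the two sides, in electronic energy at PBE0-D3(BJ)/def2-SVP//B3LYP-D3(BJ)/def2-SVP in the gas phase. With the geometries unchanged, a better level, ωB97M-V/def2-TZVP, gives this step a reaction energy of -90.0 kcal/mol.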